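The one bond to be made across `O=[C:6]=[CH:5]/[CH:1]=[C:9](/c1ccccc1)[CH:7]=[CH2:2]>>O=[C:6]1[CH2:2][CH:7]=[C:9](c2ccccc2)[CH:1]=[CH:5]1` is C6-C2, which closes a ring between the ketene carbon C6 and the vinyl end C2. Nothing else forms, and no bond breaks outright. Three of the drawn double bonds give way: C6-C5 drops to a single bond, C1-C9 drops to a single bond and C7-C2 drops to a single bond. Two new double bonds appear elsewhere in the chain: C5-C1 rises to a double bond and C9-C7 rises to a double bond. The phenyl group stays on C9, the oxygen stays on C6, and C2 ends as a methylene group. The product carries a six-membered ring.

The step drawn here, read from left to right, is a six-electron ring closure of a dienylketene to a cyclohexa-2,4-dienone.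

How high is the barrier of this step? Is that a single number, or does its value depend on the kind of energy quoted? Which kinds move it, and in which direction? And where does the step end in energy?

The level is ωB97M-V/def2-TZVP//B3LYP-D3(BJ)/def2-SVP in the gas phase and the energies are given in electronic energy, unless something else is named; a barrier is counted from the minimum at the reactant end of the path. For this saddle point the calculation yields a barrier in electronic energy above the minimum at the reactant end of the path at ωB97M-V/def2-TZVP//B3LYP-D3(BJ)/def2-SVP in the gas phase that comes to 10.6 kcal/mol. Each number that comes next belongs to this same saddle point.

Zero-point energy is the energy of vibration that a molecule retains even in its lowest vibrational state. With this term included, the step shows a barrier in electronic energy with zero-point energy above the minimum at the reactant end of the path at ωB97M-V/def2-TZVP//B3LYP-D3(BJ)/def2-SVP in the gas phase that comes to 10.5 kcal/mol. Going from electronic energy to electronic energy with zero-point energy at B3LYP-D3(BJ)/def2-SVP in the gas phase moves the barrier, counted from the minimum at the reactant end of the path, by 0.1 kcal/mol, which counts as about the same.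

The next kind of energy is enthalpy. The saddle point now stands at a barrier in enthalpy above the minimum at the reactant end of the path at ωB97M-V/def2-TZVP//B3LYP-D3(BJ)/def2-SVP in the gas phase that comes to 9.7 kcal/mol. Going from electronic energy to enthalpy at B3LYP-D3(BJ)/def2-SVP in the gas phase moves the barrier, counted from the minimum at the reactant end of the path, by 0.8 kcal/mol, which counts as about the same.

Free energy comes next, with every mode treated as harmonic. In that treatment the step has a barrier in free energy (harmonic, 1 atm) above the minimum at the reactant end of the path at ωB97M-V/def2-TZVP//B3LYP-D3(BJ)/def2-SVP in the gas phase that comes to 11.7 kcal/mol. Going from electronic energy to free energy (harmonic, 1 atm) at B3LYP-D3(BJ)/def2-SVP in the gas phase raises the barrier, counted from the minimum at the reactant end of the path, by 1.1 kcal/mol.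

What happens when the low modes are handled differently? The calculation arrives at a barrier in free energy (low modes after Grimme, 1 atm) above the minimum at the reactant end of the path at ωB97M-V/def2-TZVP//B3LYP-D3(BJ)/def2-SVP in the gas phase that comes to 11.4 kcal/mol. Going from electronic energy to free energy (low modes after Grimme, 1 atm) at B3LYP-D3(BJ)/def2-SVP in the gas phase moves the barrier, counted from the minimum at the reactant end of the path, by 0.8 kcal/mol, which counts as about the same.

And what does a change of standard state do, for each treatment in turn? The harmonic treatment has a barrier in free energy (harmonic, 1 M) above the minimum at the reactant end of the path at ωB97M-V/def2-TZVP//B3LYP-D3(BJ)/def2-SVP in the gas phase that comes to 11.7 kcal/mol. The treatment after Grimme has a barrier in free energy (low modes after Grimme, 1 M) above the minimum at the reactant end of the path at ωB97M-V/def2-TZVP//B3LYP-D3(BJ)/def2-SVP in the gas phase that comes to 11.4 kcal/mol.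

That leaves the end of the step, the cyclic ketone with its new ring. Between the two ends of the path the calculation finds a reaction energy in electronic energy between the minima at the two ends of the path at ωB97M-V/def2-TZVP//B3LYP-D3(BJ)/def2-SVP in the gas phase that comes to -29.1 kcal/mol. The same two ends also carry a reaction energy in electronic energy between the minima at the two ends of the path at B3LYP-D3(BJ)/def2-SVP in the gas phase that comes to -28.6 kcal/mol.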